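`CC(C)/[CH:5]=[S+:2]/[O-:4].c1csc([CH:1]=[CH2:3])n1`

Five atoms make up the ring in which the bonds change: C5, S2, O4, C1 and C3. Who says so? The drawing does, and it is worth reading atom by atom before anything else is believed. The reaction as drawn is `CC(C)/[CH:5]=[S+:2]/[O-:4].c1csc([CH:1]=[CH2:3])n1>>CC(C)[C@H:5]1[S:2][O:4][C@@H:1](c2nccs2)[CH2:3]1`. As drawn, from left to right, this step is a 1,3-dipolar cycloaddition of a sulfine (a thiocarbonyl oxide) to an alkene.

In `CC(C)/[CH:5]=[S+:2]/[O-:4]`, C5 carries the isopropyl group and one hydrogen and is double-bonded to S2, which bears the formal positive charge, while O4 bears the formal negative charge. In `[CH2:3]=[CH:1]c1nccs1`, C1 carries the thiazole ring and C3 is the methylene end. The product `CC(C)[C@@H:5]1[CH2:3][C@H:1](c2nccs2)[O:4][S:2]1` holds a ring of five atoms. In it, C5 is joined to S2 and C3, and C1 is joined to O4 and C3. Two bonds form, C5-C3 and O4-C1. C5-S2 drops to a single bond, and C3-C1 drops to a single bond. S2-O4 is drawn single at both ends of the reaction. A drawing shows only those two ends, so every claim about the stretch between them needs a number.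

What follows is electronic energy at B3LYP-D3(BJ)/def2-SVP in the gas phase wherever nothing else is named, with each barrier counted from the complex of the two partners. Bond orders are Wiberg bond orders in the IAO basis.

Take C5 and C3, then O4 and C1: how close do those atoms stand to one another, and at what energy? At 25% of the stretch of the path in which the bonds change the electronic energy at B3LYP-D3(BJ)/def2-SVP in the gas phase is 8.9 kcal/mol above the complex of the two partners, with C5-C3 at 2.22 Å (bond order 0.32), O4-C1 at 2.61 Å (0.12).

Where does the transition state lie? The transition state lies at 32% of the stretch of the path in which the bonds change. What do the bond changes say of that position? Judged by how far the bond changes have come, the transition state is early. How high is the saddle point? The climb comes out as a barrier of 9.6 kcal/mol in electronic energy above the complex of the two partners at B3LYP-D3(BJ)/def2-SVP in the gas phase. Next to it stands a barrier of 18.4 kcal/mol in electronic energy above the complex of the two partners at ωB97M-V/def2-TZVP//B3LYP-D3(BJ)/def2-SVP in the gas phase.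

Do C5-C3 and O4-C1 change together, or one after the other? Along the path O4-C1 lags behind C5-C3. Where does each new bond pass the middle of its change? C5-C3 reaches half of its change at 34% of the stretch of the path in which the bonds change, and O4-C1 reaches half of its change at 73% of that stretch. Is there a stop anywhere on the way, a second stage hiding between the two bond changes? The path has a single stage.

Look again at O4 and C1, and at C5 and C3: what are the distances at a point past the transition state, and what is the energy there? At 76% of the stretch of the path in which the bonds change the electronic energy at B3LYP-D3(BJ)/def2-SVP in the gas phase is 5.5 kcal/mol below the complex of the two partners, with C5-C3 at 1.59 Å (bond order 0.94), O4-C1 at 2.01 Å (0.52). The point at 76% of that stretch is not the path's end: its energy stands 30.2 kcal/mol above the minimum at the product end of the path. The calculation gives a reaction energy in electronic energy between the minima at the two ends of the path at B3LYP-D3(BJ)/def2-SVP in the gas phase that comes to -35.7 kcal/mol. A basis as small as def2-SVP describes oxidised sulfur poorly. On the same geometries the more reliable ωB97M-V/def2-TZVP gives this step a reaction energy of -30.6 kcal/mol.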